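The step `C/[CH:5]=[CH:4]/[CH:6]=[CH:9]/Cl.CCOC(=O)C[CH:8]=[O:3]>>CCOC(=O)C[C@@H:8]1[C@H:9](Cl)[CH:6]=[CH:4][C@H:5](C)[O:3]1` has two bonds to make: C9-C8 and C5-O3. Each new bond joins an end of one molecule to an end of the other. In the diene `C/[CH:5]=[CH:4]/[CH:6]=[CH:9]/Cl`, C9 carries the chlorine and C5 the methyl group. In `CCOC(=O)C[CH:8]=[O:3]`, C8 and O3 are the carbon and oxygen of the carbonyl group, and C8 also bears the methylene group attached to the ethyl ester. In the drawn structures, C8-O3 drops to a single bond, C4-C5 drops to a single bond, C9-C6 drops to a single bond, and C6-C4 rises to a double bond. The product `CCOC(=O)C[C@H:8]1[O:3][C@@H:5](C)[CH:4]=[CH:6][C@H:9]1Cl` has a six-membered ring of C8, C9, C6, C4, C5 and O3.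

The step drawn here, read from left to right, is a hetero-Diels-Alder reaction of a diene with a heterodienophile.

The saddle point was located at B3LYP-D3(BJ)/def2-SVP in the gas phase, and the minima on both sides come from that level too. At the saddle point the reacting atoms form a ring of six atoms, and the shape is endo. Every other level is a single point on the geometries from that optimisation. How high does the barrier stand for this saddle point? What does each further level give on these structures, and how far apart do the levels lie?

Unless something else is named, an energy here is an electronic energy at B3LYP-D3(BJ)/def2-SVP in the gas phase and a barrier is counted from the separated molecules. The geometry's level places before the two molecules a barrier that comes to 14.7 kcal/mol in electronic energy above the separated molecules at B3LYP-D3(BJ)/def2-SVP in the gas phase. A single point on the same structures yields a barrier that comes to 26.3 kcal/mol in electronic energy above the separated molecules at B3LYP/def2-SVP//B3LYP-D3(BJ)/def2-SVP in the gas phase. The next single point brings a barrier that comes to 17.6 kcal/mol in electronic energy above the separated molecules at M06-2X/6-31G(d)//B3LYP-D3(BJ)/def2-SVP in the gas phase. The last of the three brings a barrier that comes to 20.8 kcal/mol in electronic energy above the separated molecules at ωB97M-V/def2-TZVP//B3LYP-D3(BJ)/def2-SVP in the gas phase.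

The ring product and the two separate molecules give the second quantity, taken in the same order of levels. The optimisation itself assigns to the step a reaction energy of -30.7 kcal/mol in electronic energy between the separate, relaxed molecules of the two sides at B3LYP-D3(BJ)/def2-SVP in the gas phase. The first single point assigns a reaction energy of -21.2 kcal/mol in electronic energy between the separate, relaxed molecules of the two sides at B3LYP/def2-SVP//B3LYP-D3(BJ)/def2-SVP in the gas phase. The second assigns a reaction energy of -36.7 kcal/mol in electronic energy between the separate, relaxed molecules of the two sides at M06-2X/6-31G(d)//B3LYP-D3(BJ)/def2-SVP in the gas phase. The third assigns a reaction energy of -31.8 kcal/mol in electronic energy between the separate, relaxed molecules of the two sides at ωB97M-V/def2-TZVP//B3LYP-D3(BJ)/def2-SVP in the gas phase.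

There remains the distance of each single point from the barrier of the optimisation, again level by level. For the first of them, going from B3LYP-D3(BJ)/def2-SVP to B3LYP/def2-SVP//B3LYP-D3(BJ)/def2-SVP, in electronic energy in the gas phase, raises the barrier, counted from the separated molecules, by 11.6 kcal/mol. For the second, going from B3LYP-D3(BJ)/def2-SVP to M06-2X/6-31G(d)//B3LYP-D3(BJ)/def2-SVP, in electronic energy in the gas phase, raises the barrier, counted from the separated molecules, by 2.9 kcal/mol. For the third, going from B3LYP-D3(BJ)/def2-SVP to ωB97M-V/def2-TZVP//B3LYP-D3(BJ)/def2-SVP, in electronic energy in the gas phase, raises the barrier, counted from the separated molecules, by 6.1 kcal/mol.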